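The cyanomethyl member is `[BH3-:6][NH3+:8].N#CC[N:4]=[CH2:7]>>[BH2:6][NH2:8].N#CC[NH:4][CH3:7]`, and the 3-chlorophenyl member is `[BH3-:6][NH3+:8].Clc1cccc([N:4]=[CH2:7])c1>>[BH2:6][NH2:8].Clc1cccc([NH:4][CH3:7])c1`. The pair shown is made of two reactions of a single class: from left to right as drawn, a transfer of two hydrogens from an amine borane to an imine each time.

The cyanomethyl member and the 3-chlorophenyl member have the same amine borane on their left-hand sides: B6, with a formal negative charge, carries three hydrogens, H6 among them, and is bonded to N8, which has a formal positive charge and carries three hydrogens, H8 among them. Its partner in each reaction is an imine with a methylene end, C7, double-bonded to N4. The right-hand side of each reaction holds two neutral molecules. One is the same in both members: B6 bonded to N8, with two hydrogens on each of these atoms. The other is a secondary amine in which N4 carries the former H8 and C7 is a methyl carbon bearing the former H6. The bonds H8-N4 and H6-C7 are new on that side, H8-N8 and B6-H6 are gone, and C7-N4 drops to a single bond. The one group that is changed stands on N4, on both sides of each reaction. In the cyanomethyl member, N4 carries a methylene carbon bearing the cyano group. In the 3-chlorophenyl member, N4 carries a carbon of a benzene ring, with chlorine meta to N4. Either group is thus bonded directly to an atom whose bonds change, and stands one atom away from C7.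

The same structures, those optimised at B3LYP-D3(BJ)/def2-SVP, are used at both levels; the reaction energies compared are electronic ones, for the gas phase; lower means more negative or less positive, and a lower member is named only where the two differ by more than 1.0 kcal/mol; a reaction energy is, for both members, the difference between the separate, relaxed molecules of the two sides, left-hand side subtracted from right-hand side. The cyanomethyl member's reaction energy at B3LYP-D3(BJ)/def2-SVP amounts to -35.3 kcal/mol, the 3-chlorophenyl member's to -36.5 kcal/mol, so that the 3-chlorophenyl member lies 1.2 kcal/mol lower. At B3LYP-D3(BJ)/def2-TZVP, -34.4 kcal/mol is computed as the reaction energy of the cyanomethyl member, -35.0 kcal/mol as that of the 3-chlorophenyl member, 0.6 kcal/mol from each other: no lower member is named. Subtracting the cyanomethyl member's reaction energy from the 3-chlorophenyl member's gives the energy of a formal exchange: the 3-chlorophenyl member's reaction forwards, the cyanomethyl member's backwards. On going from B3LYP-D3(BJ)/def2-SVP to B3LYP-D3(BJ)/def2-TZVP the reaction energy of the cyanomethyl member shifts by +0.9 kcal/mol, the one of the 3-chlorophenyl member by +1.5 kcal/mol; the difference reads -1.2 kcal/mol at B3LYP-D3(BJ)/def2-SVP and -0.6 kcal/mol at B3LYP-D3(BJ)/def2-TZVP and so changes by 0.6 kcal/mol. For 151 pairs from 125 reactions of the class, signs aside, the median is 1.1 kcal/mol for a reaction energy's shift and 0.3 kcal/mol for a difference's change, and 0.7 kcal/mol bounds the change in eight pairs out of ten; 95 pairs can be ranked at B3LYP-D3(BJ)/def2-SVP, and at B3LYP-D3(BJ)/def2-TZVP the ranking is unchanged in 84, reversed in none and lost, as too close, in 11; that count includes this pair. If a further pair from the class is to be judged, the difference at B3LYP-D3(BJ)/def2-SVP is kept as the estimate at B3LYP-D3(BJ)/def2-TZVP, with 0.7 kcal/mol either way covering eight cases out of ten; of the 95 ranked pairs the ranking survives in 84; one reaction energy alone shifts by 1.1 kcal/mol in the median, at least double the 0.3 kcal/mol of a difference; the accuracy of either level is not what these counts test. This pair's own difference changes by 0.6 kcal/mol between the two settings, within the rule's 0.7 kcal/mol; and a ranking is possible at B3LYP-D3(BJ)/def2-SVP (the 3-chlorophenyl member lower) but not at B3LYP-D3(BJ)/def2-TZVP.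

How often such an estimate holds was counted on some computed cases of the class; for further cases it may hold less often.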